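`CC(=O)N(C)[C:4]1=[CH:6][C@H:3]2O[C@@H:2]1[CH:7]=[CH:9]2`

Look at the left-hand structure with me. C4 carries an amide nitrogen, and that nitrogen bears a methyl group and an acetyl group. C6, the double-bond partner of C4, carries only a hydrogen. C2 and C3 are the two bridgehead carbons, and the ring oxygen links them. C2 is joined to C4, C3 is joined to C6, and C7 and C9 share the second carbon-carbon double bond. What becomes of all this? Here is the reaction as drawn: `CC(=O)N(C)[C:4]1=[CH:6][C@H:3]2O[C@@H:2]1[CH:7]=[CH:9]2>>CC(=O)N(C)[C:4]#[CH:6].o1[cH:3][cH:9][cH:7][cH:2]1`.

The step drawn here, read from left to right, is a retro-Diels-Alder loss of an alkyne from a 7-oxanorbornadiene to a furan.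

Which bonds change? C3-C6 and C2-C4 break, and no new bond forms between separate atoms. C4-C6, a double bond on the left, is a triple bond on the right, still carrying the amide group on C4. The oxygen stays on C2 and C3, inside the furan.

The saddle point of this step and the minima on both sides were optimised at B3LYP-D3(BJ)/def2-SVP, and every other level here is a single point on those geometries. Two questions are open for you: how high is the barrier at each level, and how far apart do the levels lie?

Before any number, the convention: energies are given in electronic energy at B3LYP-D3(BJ)/def2-SVP in the gas phase, unless something else is named, and a barrier is counted from the reactant at its lowest located minimum. Start with the level of the geometry, where the step costs a 37.6 kcal/mol barrier in electronic energy above the reactant at its lowest located minimum at B3LYP-D3(BJ)/def2-SVP in the gas phase. With the dispersion term taken out of the energy, the calculation returns a 37.5 kcal/mol barrier in electronic energy above the reactant at its lowest located minimum at B3LYP/def2-SVP//B3LYP-D3(BJ)/def2-SVP in the gas phase. The third level, with another functional and another basis set, brings you to a 44.4 kcal/mol barrier in electronic energy above the reactant at its lowest located minimum at ωB97M-V/def2-TZVP//B3LYP-D3(BJ)/def2-SVP in the gas phase.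

And the two sides of the reaction? In the same sequence of levels, you begin with a reaction energy of 14.5 kcal/mol in electronic energy between the separate, relaxed molecules of the two sides at B3LYP-D3(BJ)/def2-SVP in the gas phase. With the dispersion term taken out, there stands a reaction energy of 6.9 kcal/mol in electronic energy between the separate, relaxed molecules of the two sides at B3LYP/def2-SVP//B3LYP-D3(BJ)/def2-SVP in the gas phase. The third level delivers a reaction energy of 17.1 kcal/mol in electronic energy between the separate, relaxed molecules of the two sides at ωB97M-V/def2-TZVP//B3LYP-D3(BJ)/def2-SVP in the gas phase.

Now set the barriers against the geometry's own level. What does the dispersion term do? At B3LYP-D3(BJ)/def2-SVP, in electronic energy, the D3(BJ) dispersion term moves the barrier, counted from the reactant at its lowest located minimum, by 0.1 kcal/mol, which counts as about the same. And the third level? Set against B3LYP-D3(BJ)/def2-SVP, ωB97M-V/def2-TZVP//B3LYP-D3(BJ)/def2-SVP raises the barrier, counted from the reactant at its lowest located minimum, by 6.8 kcal/mol, both in electronic energy in the gas phase.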